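Which bonds change between the labelled atoms of these two molecules, and how far is the barrier of the step corrected? As drawn, the reaction `CC[N+:3](=[CH2:8])[O-:2].C[C:1]#[CH:7]>>CC[N:3]1[CH2:8][CH:7]=[C:1](C)[O:2]1` has an ethyl group on N3 and a methyl group on C1, with two hydrogens on C8 and one hydrogen on C7. As drawn, from left to right, this step is a 1,3-dipolar cycloaddition of a nitrone to an alkyne.

The nitrone `CC[N+:3](=[CH2:8])[O-:2]` brings three reacting atoms: C8 is a methylene end joined by a double bond to N3, and N3 is joined by a single bond to O2. N3 carries the formal positive charge and O2 the formal negative charge, and the ethyl group on N3 stays outside the bond changes. The alkyne `C[C:1]#[CH:7]` brings two reacting atoms, C1 and C7, joined by a triple bond. It is a terminal alkyne: C7 is the end that bears hydrogen, and C1 is the inner carbon that bears the methyl group.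

Two bonds form, and they join the ends of the nitrone to the ends of the triple bond. The bond C8-C7 forms from the methylene end to the hydrogen-bearing end of the alkyne, and O2-C1 forms from the oxygen to the methyl-bearing carbon. C8-N3 drops to a single bond. C7-C1 drops to a double bond. At the saddle point the reacting atoms form a ring of five atoms. The product `CC[N:3]1[CH2:8][CH:7]=[C:1](C)[O:2]1` holds a new ring closed through O2 and N3: C1 now bears O2, the methyl group and the double bond to C7, C8 is a ring methylene between N3 and C7, and the formal charges on N3 and O2 are gone.

Both barriers count from the separated molecules, at B3LYP-D3(BJ)/def2-SVP in the gas phase, with geometries and harmonic frequencies of that level; in this class two molecules meet at the saddle point. Vibrations keep half a quantum each even at absolute zero: the zero-point energy; its change on the way to the saddle point goes into the barrier. The barrier goes from 8.8 kcal/mol in electronic energy to 10.1 kcal/mol with zero-point energy: by +1.3 kcal/mol. Over 203 counted reactions of the class: a median of +1.1 kcal/mol, +0.8 kcal/mol to +1.4 kcal/mol for four in five. For a further reaction of the class: its electronic barrier plus 1.1 kcal/mol, margin 0.3 kcal/mol: enough in at least four of five counted reactions. For this reaction the sum is 9.9 kcal/mol, the computed barrier 10.1 kcal/mol: a gap of 0.2 kcal/mol, inside the margin.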